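The reaction as drawn is `C/[N+:3]([CH2-:2])=[CH:4]/[C:8](C)=O.COC(=O)O[CH:7]=[CH2:1]>>COC(=O)O[C@H:7]1[CH2:2][N:3](C)[C@H:4]([C:8](C)=O)[CH2:1]1`. In the first partner, C2 is a methylene end with a formal negative charge, and it is bonded to N3, which bears a formal positive charge and a methyl group. C4, the other carbon on N3, carries one hydrogen and an acetyl group whose carbonyl carbon is C8. In the second partner, C7 carries one hydrogen and, through oxygen, the methoxycarbonyloxy group, while C1 is a terminal methylene end. C1 and C7 are the two carbons of the alkene. The step drawn here, read from left to right, is a 1,3-dipolar cycloaddition of an azomethine ylide to an alkene.

Two bonds form, C4-C1 and C2-C7, and C1-C7 and N3-C4 each drop to a single bond. C7 is joined to C2 and C1 is joined to C4, so a ring closes through N3. The drawn product, `COC(=O)O[C@@H:7]1[CH2:1][C@@H:4]([C:8](C)=O)[N:3](C)[CH2:2]1`, holds a five-membered ring containing one nitrogen atom. Going round this ring from N3, the atoms are C2, C7, C1 and C4. The acetyl group stays on C4 and the methoxycarbonyloxy group stays on C7. Three things remain open at this stage: where on the path the transition state lies, how high it stands, and how far the forming bonds have come there.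

Unless something else is named, an energy here is an electronic energy at B3LYP-D3(BJ)/def2-SVP in the gas phase and a barrier is counted from the complex of the two partners. The bond orders are of Wiberg's kind, in the IAO basis and the charges are IAO charges. Where does the transition state lie on the path? 38% of the stretch of the path in which the bonds change lies before the transition state. The atoms to watch at this place are C4 with C1 and C2 with C7. 38% of the way along the stretch of the path in which the bonds change, the electronic energy at B3LYP-D3(BJ)/def2-SVP in the gas phase lies 9.2 kcal/mol above the complex of the two partners; C4-C1 measures 2.49 Å (bond order 0.26), C2-C7 measures 2.19 Å (0.37). How high does this saddle point stand? The calculation gives a barrier of 9.2 kcal/mol at B3LYP-D3(BJ)/def2-SVP in the gas phase, in electronic energy, above the complex of the two partners. Beside it stands a barrier of 11.2 kcal/mol at ωB97M-V/def2-TZVP//B3LYP-D3(BJ)/def2-SVP in the gas phase, in electronic energy, above the complex of the two partners. How far have the forming bonds come at the saddle point? At the transition state the two forming bonds stand, on average, at 31% of their change in bond order; under 40% counts as early and over 60% as late, so it is early; the per cent of the stretch measures something else, the place on the way. The path has a single stage. The transition state is endo, with the acetyl carbonyl group s-cis to the reacting N3-C4 double bond.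

The next point of the path to look at concerns the same atoms, C4 with C1 and C2 with C7. 98% of the way along the stretch of the path in which the bonds change, the electronic energy at B3LYP-D3(BJ)/def2-SVP in the gas phase lies 29.4 kcal/mol below the complex of the two partners; C4-C1 measures 1.79 Å (bond order 0.86), C2-C7 measures 1.56 Å (0.96). At 98% of that stretch the path is not yet at its end: the energy there lies 9.6 kcal/mol above the minimum at the product end of the path. The step as a whole comes out with a reaction energy of -39.0 kcal/mol at B3LYP-D3(BJ)/def2-SVP in the gas phase, in electronic energy, between the minima at the two ends of the path. For steps of this kind the more reliable ωB97M-V/def2-TZVP puts the reaction energy about 9 kcal/mol lower than B3LYP-D3(BJ)/def2-SVP does, which would make it about -48 kcal/mol for this step.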